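Student: Which bonds have to be made and broken in `CCC[C:5]1([S@@:4](C)=[O:8])CC[CH2:9]1>>CCC[C:5]1=[CH:9]CC1.C[S:4][OH:8]`?

Tutor: One bond forms, H9-O8, and two break, H9-C9 and C5-S4. As drawn, from left to right, this step is a sulfoxide syn elimination. Let us place those atoms in the molecules. The reactant is a cyclobutane, a four-membered carbon ring. One ring carbon, C5, has no hydrogen: it carries an open propyl chain and the sulfinyl sulfur, S4. This sulfur is a stereocentre as drawn, and it bears a methyl group and a doubly bonded oxygen, O8. C9 is a ring methylene directly bonded to C5, and H9 is one of its two hydrogens. The one reactant molecule gives two product molecules. The first is a cyclobutene: C9-C5 rises to a double bond, C5 now bears only the propyl chain outside the ring, and C9 bears one hydrogen. The second is methanesulfenic acid, in which S4 bears the methyl group and a singly bonded oxygen, and O8 now carries the former H9.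

Both barriers start from the reactant at its lowest located minimum; B3LYP-D3(BJ)/def2-SVP, gas phase, is the level of geometries, harmonic frequencies and energies alike; in this class one molecule passes through the saddle point. To the electronic barrier is added the change in zero-point energy, the energy that a molecule's vibrations keep even at absolute zero. This step's correction, -4.4 kcal/mol, is the barrier with zero-point energy, 22.4 kcal/mol, less the electronic barrier, 26.8 kcal/mol. The corrections of 127 counted steps of the class have a median of -3.9 kcal/mol; four fifths lie from -4.3 kcal/mol to -3.6 kcal/mol; the step told here lies under that range. Expect a further step's barrier with zero-point energy to be its electronic barrier less 3.9 kcal/mol, with a margin of 0.4 kcal/mol, as in at least four of five counted steps of the class. What the median correction gives here, 22.9 kcal/mol, misses the computed 22.4 kcal/mol by 0.5 kcal/mol: outside the margin. On the same geometries the more reliable ωB97M-V/def2-TZVP gives this step an electronic barrier of 39.7 kcal/mol.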